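What changes in this molecule, and between which atoms?

Start from the groups that sit on the reacting atoms in the drawing: `O=Cc1ccc[c:6]([N+:5]#[C-:9])c1>>O=Cc1ccc[c:6]([C:9]#[N:5])c1`. The step drawn here, read from left to right, is a rearrangement of an isocyanide to a nitrile.

The reactant, `[C-:9]#[N+:5][c:6]1cccc(C=O)c1`, is a benzaldehyde: a six-membered carbon ring with a formyl group on one ring carbon and an isocyano group on C6, with one ring carbon between those two positions. C6 has two ring neighbours, each carrying a hydrogen, and its third partner is N5. N5 bears a formal positive charge and is joined to C9 by a triple bond. C9 is the end atom of the group, bears a formal negative charge and has no further substituent. The product, `[N:5]#[C:9][c:6]1cccc(C=O)c1`, is also a benzaldehyde, now with a cyano group on C6. In this molecule C9 is the atom attached to the ring and N5 is the end atom, triple-bonded to C9, and neither bears a formal charge. Two bonds change. C6-C9 forms, a new bond between the ring carbon and the carbon of the group. C6-N5 breaks.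

Both levels are run on one set of geometries, from B3LYP-D3(BJ)/def2-SVP; all energies are electronic energies in the gas phase; reaction energies are differences between the reactant and the product, each at its lowest located minimum. At B3LYP-D3(BJ)/def2-SVP this step's reaction energy is -19.1 kcal/mol; at B3LYP-D3(BJ)/def2-TZVP it is -20.8 kcal/mol: a shift of -1.7 kcal/mol. Among the 192 steps counted for this class, the same change of level shifts the reaction energy by -1.6 kcal/mol in the median, by -1.7 kcal/mol to -1.3 kcal/mol in eight of ten; this step is among those counted and lies at the lower end of that span. As to a further step of the class, the estimate of the reaction energy at B3LYP-D3(BJ)/def2-TZVP is the value at B3LYP-D3(BJ)/def2-SVP less 1.6 kcal/mol, with a margin of 0.3 kcal/mol, as far as that span reaches from the median; that margin is on the change of level alone. On this step: -19.1 kcal/mol less 1.6 kcal/mol gives -20.7 kcal/mol, against -20.8 kcal/mol at B3LYP-D3(BJ)/def2-TZVP, a gap of 0.1 kcal/mol, inside the margin.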